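What sits at the atoms that react? The step as drawn is `C[C:3]#[N+:9][N-:7]/[CH:6]=[N:5]/c1cccc(Cl)c1>>C[c:3]1[n:9][n:7][cH:6][n:5]1-c1cccc(Cl)c1`. As drawn, from left to right, this step is a ring closure of an N-imidoyl nitrile imine to a 4H-1,2,4-triazole.

On the reactant side, C3 carries a methyl group. N5 carries a phenyl ring with a chlorine atom in the meta position, and C6 bears one hydrogen atom.

What is the molecule on the left? It is an open chain of five atoms, running from C3 through N9, N7 and C6 to N5. C3-N9 is drawn as a triple bond and C6-N5 as a double bond, while N7-C6 is a single bond. N9 has a formal positive charge and N7 a formal negative charge.

What is the molecule on the right? It is a triazole: a five-membered ring of three nitrogen atoms and two carbon atoms, drawn here without formal charges. The chlorophenyl group stands on a ring nitrogen.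

Which bonds are new, and which are gone? One bond forms, C3-N5, and it joins the two ends of the chain. No bond breaks in the drawing.

Which drawn orders differ between the two sides? With the ring written in alternating single and double bonds, C6-N5 drops to a single bond and N7-C6 rises to a double bond. C3-N9 drops from a triple bond to a double bond.

Energies, geometries and harmonic frequencies alike come from B3LYP-D3(BJ)/def2-SVP, gas phase; for both reaction energies the reactant side's energy is taken off the product side's: a difference between the reactant and the product, each at its lowest located minimum; throughout this class one molecule becomes another. This step has an electronic reaction energy of -47.9 kcal/mol; with zero-point energy it stands at -45.7 kcal/mol: a correction of +2.2 kcal/mol. Every vibration keeps some energy even at absolute zero, its zero-point energy, and the correction is the change of that energy; no molecule is gained or lost here, so the correction reflects stiffer or softer vibrations, not more or fewer of them.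

Taking every class together, over 17,607 computed steps in which one molecule becomes another, none larger than 26 non-hydrogen atoms, the median of the corrections is 0.0 kcal/mol and four in five fall between -0.9 kcal/mol and +1.9 kcal/mol; without a class to go by, the rule by the count of molecules gives the estimate: the electronic reaction energy itself, with a margin of 1.9 kcal/mol. Counting this class alone, 65 steps give a median correction of +2.4 kcal/mol, four in five between +2.1 kcal/mol and +2.7 kcal/mol; the step told here stands inside that range. On a further step of the class the estimate of the reaction energy with zero-point energy is its electronic reaction energy plus 2.4 kcal/mol, with a margin of 0.3 kcal/mol, and at least four in five of the counted corrections lie that near the median; neither margin says how accurate a reaction energy is at this level: each measures the spread of the correction.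

Worked on this step, the rule by the count of molecules keeps -47.9 kcal/mol; the calculation has -45.7 kcal/mol; the two lie 2.2 kcal/mol apart, outside the count's margin of 1.9 kcal/mol. By the class's median, -47.9 kcal/mol plus 2.4 kcal/mol, the estimate for this step is -45.5 kcal/mol: a gap of 0.2 kcal/mol to the computed -45.7 kcal/mol, inside the class's margin of 0.3 kcal/mol; on this step the class's rule is the closer of the two. On the same geometries the more reliable ωB97M-V/def2-TZVP gives this step an electronic reaction energy of -55.6 kcal/mol.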